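Which bonds have to be made and broken, and between which labelled atoms, is read from the reaction as drawn: `COC(=O)CC[c:7]1[n:3][n:8][n:2](C)[n:9]1>>COC(=O)CC[C:7]#[N+:9][N-:2]C.[N:3]#[N:8]`. As drawn, from left to right, this step is a loss of dinitrogen from a 2-substituted tetrazole to a nitrile imine. Two bonds break, C7-N3 and N2-N8, and the product side holds no bond between atoms that stand unbonded in the reactant. The reactant `COC(=O)CC[c:7]1[n:3][n:8][n:2](C)[n:9]1` is a neutral molecule built on a five-membered ring of one carbon and four nitrogen atoms. The two breaks cut that ring at two places and divide it into a fragment of two atoms and a fragment of three. The fragment of two atoms, N3 and N8, is the dinitrogen `[N:3]#[N:8]`, its N3-N8 bond drawn as a triple bond. The fragment of three atoms, C7, N9 and N2, is the core of the nitrile imine `C[N-:2][N+:9]#[C:7]CCC(=O)OC`, an open chain in which C7-N9 is drawn as a triple bond. This product carries formal charges: the positive one stands on N9, and the negative one on N2, the atom whose bond to N8 is gone. All twelve non-hydrogen atoms of the reactant appear on the product side, ten in the nitrile imine and two in the dinitrogen. At C7 sits a chain of two methylene groups that ends in a methyl ester group, and at N2 sits a methyl group. Geometries, harmonic frequencies and energies are all computed at B3LYP-D3(BJ)/def2-SVP in the gas phase; a reaction energy here is the product side's energy less the reactant side's, taken between the separate, relaxed molecules of the two sides; the class is one in which one molecule becomes two; free energies are for ideal gases at 298.15 K, each species at 1 atm. This step has an electronic reaction energy of 28.2 kcal/mol; in free energy it stands at 12.1 kcal/mol: a correction of -16.1 kcal/mol. The entropy term alone comes to -12.7 kcal/mol: two molecules move and turn freely where one did, and what was vibration is now free motion; the rest of the correction, -3.4 kcal/mol, is zero-point energy and thermal enthalpy. Leaving the class aside and counting all 8,144 computed steps in which one molecule becomes two, none larger than 24 non-hydrogen atoms, the median of the corrections is -15.1 kcal/mol and four in five fall between -17.1 kcal/mol and -13.3 kcal/mol; for a step whose class is not counted, that gives: electronic reaction energy less 15.1 kcal/mol, margin 2.0 kcal/mol. The margin is too narrow for some kinds of splitting, though, which take off about 18 kcal/mol. Narrowed to this class (274 counted steps) the median correction is -16.5 kcal/mol and four in five fall between -17.2 kcal/mol and -15.7 kcal/mol; this step's own correction lies inside that range. With the class known, take 16.5 kcal/mol off a further step's electronic reaction energy to get the one in free energy, with a margin of 0.8 kcal/mol (how far that range reaches from its median); what the margin covers is the correction's spread, not the error of a reaction energy. The coarser rule, worked on this step, gives 13.1 kcal/mol where the calculation has 12.1 kcal/mol: 1.0 kcal/mol apart, inside the coarser rule's margin of 2.0 kcal/mol. By the class's rule the estimate is 28.2 kcal/mol less 16.5 kcal/mol, or 11.7 kcal/mol: a gap of 0.4 kcal/mol to the computed 12.1 kcal/mol, inside that rule's margin of 0.8 kcal/mol; of the two the class's rule lands nearer.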